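`C[S@@:5]([CH2:1][C:3](N1CCCC1)=[CH2:2])=[O:9]`

The ring to keep in mind has five atoms: C1, C3, C2, O9 and S5, in that order around it. Here is the step as drawn: `C[S@@:5]([CH2:1][C:3](N1CCCC1)=[CH2:2])=[O:9]>>C[S:5][O:9][CH2:2][C:3](N1CCCC1)=[CH2:1]`. Both sides hold the same atoms, so nothing enters or leaves. On the left, S5 carries a methyl group, O9 and C1. C1 is joined to C3. C3 carries the nitrogen of the pyrrolidine ring and is double-bonded to the methylene end C2. On the right, S5 keeps its methyl group and its link to O9, O9 is joined to C2, and C3, with the nitrogen still on it, is double-bonded to C1. C3 stays the middle atom of the three-carbon unit on both sides. C1, bound to sulfur on the left, is the methylene end on the right; C2, the methylene end on the left, carries O9 on the right. The methyl group on S5 and the pyrrolidine ring lie outside the five atoms.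

Reading the drawing: C2-O9 forms and C1-S5 breaks. C3-C1 rises to a double bond. C2-C3 drops to a single bond. S5-O9 drops to a single bond.

As drawn, from left to right, this step is a [2,3]-sigmatropic rearrangement of an allylic sulfoxide or selenoxide (the Mislow-Evans type).

Two bonds to track along the path, then: C2-O9 and C1-S5. The bond orders are of Wiberg's kind, in the IAO basis. The setting, unless another is named: electronic energy, B3LYP-D3(BJ)/def2-SVP, the gas phase, with a barrier measured from the minimum at the reactant end of the path.

The atoms to watch are C2, O9, C1 and S5: the point at 1% of the stretch of the path in which the bonds change has an electronic energy at B3LYP-D3(BJ)/def2-SVP in the gas phase of 3.5 kcal/mol above the minimum at the reactant end of the path, with 2.69 Å for C2-O9 (bond order 0.05), 1.98 Å for C1-S5 (0.73).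

Where does the transition state lie? 56% of the stretch of the path in which the bonds change lies before the transition state.

And how far have the forming and breaking bonds come at that spot? At the transition state the two forming and breaking bonds stand, on average, at 49% of their change in bond order; under 40% counts as early and over 60% as late, so it is central; the per cent of the stretch measures something else, the place on the way.

For the height of that saddle point the calculation finds a barrier that comes to 15.0 kcal/mol in electronic energy above the minimum at the reactant end of the path at B3LYP-D3(BJ)/def2-SVP in the gas phase. Right beside it stands a barrier that comes to 29.2 kcal/mol in electronic energy above the minimum at the reactant end of the path at ωB97M-V/def2-TZVP//B3LYP-D3(BJ)/def2-SVP in the gas phase. The path runs in one stage.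

Do C2-O9 and C1-S5 change together or one after the other? Along the path C2-O9 lags behind C1-S5.

Which of the two has come further at the transition state? At the transition state, C2-O9 is less advanced than C1-S5.

Where does each bond reach its own midpoint? C1-S5 is half changed at 45% of the stretch of the path in which the bonds change, and C2-O9 is half changed at 68% of that stretch.

Now C2, O9, C1 and S5 again: the point at 74% of the stretch of the path in which the bonds change has an electronic energy at B3LYP-D3(BJ)/def2-SVP in the gas phase of 12.5 kcal/mol above the minimum at the reactant end of the path, with 1.87 Å for C2-O9 (bond order 0.57), 2.69 Å for C1-S5 (0.15).

The path goes on beyond the point at 74% of that stretch: the energy there is still 25.4 kcal/mol above the minimum at the product end of the path. The calculation gives a -12.9 kcal/mol reaction energy in electronic energy between the minima at the two ends of the path at B3LYP-D3(BJ)/def2-SVP in the gas phase. A basis as small as def2-SVP describes oxidised sulfur poorly. B3LYP-D3(BJ)/def2-SVP puts this step's reaction energy too low: on the same geometries ωB97M-V/def2-TZVP gives -1.8 kcal/mol. In solution an allylic sulfoxide is as a rule more stable than its sulfenate, so that rearrangement usually runs slightly uphill.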